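`[CH2:8]1[CH:3]([CH2:5][CH2:4][N:2]([c:9]2nc3cc(OC)c(OC)cc3c([n:6]2)N)[CH2:7]1)[C:1](NCC)=O`

I start with the rings. A quinazoline, a benzene ring fused to a pyrimidine ring, joins a saturated piperidine ring by a single bond, N2-C9. Here is the drawing: `[CH2:8]1[CH:3]([CH2:5][CH2:4][N:2]([c:9]2nc3cc(OC)c(OC)cc3c([n:6]2)N)[CH2:7]1)[C:1](NCC)=O`. The benzene half carries a pair of methoxy groups. The pyrimidine half carries an amino group, and N6 sits in that ring, bonded to C9. C3 lies opposite N2 in the piperidine. It holds C1, the carbonyl carbon of an ethyl amide. Behind coordinates and energies stands OrbMol v2, a neural network potential. I look for the part that moves, and I find the saturated ring itself, C5-C4-N2-C7-C8-C3. The motion is a piperidine ring moving out of its chair. C4 and C7 flank N2, and C5 and C8 flank C3. The quinazoline rides on N2 and the amide rides on C3.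

The drawing leaves questions open. Where does C1 stand at the start? Which shape does the ring reach? Does N2 stay pyramidal along the way? Does the ring pucker deeper at the top of the path? Does the quinazoline turn about its bond to N2 up there? What does the climb cost, and which minimum lies lower?

I take them in order. C1 on C3 is axial in the starting chair. A chair with an axial group need not be the lower of the ring's two chairs. From the chair the ring passes to a twist-boat. I check the nitrogen next. The angle sum at N2 reads 359° at the transition state, against about 355° in the chair and about 360° in the twist-boat. I then check the whole ring. The ring's puckering amplitude reads 0.56 Å at the saddle point, against 0.56 Å in the chair and 0.76 Å in the twist-boat. At the saddle point the twist about N2-C9 (zero when flat) comes to about 5°. I note where the energies come from. The potential was fitted to ωB97M-V/def2-TZVPD. I set the scale before I read them. Barriers start from the starting minimum, in gas-phase electronic energy. I write down a barrier of 4.1 kcal/mol. The path started from one initial conformer. I add 5.2 kcal/mol for the reverse step. The second minimum sits 1.1 kcal/mol below the first. This is the first leg of a ring inversion; the way on to the other chair was not computed.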